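The ring in which the bonds change has five atoms at the transition state, and its members come from the reaction as drawn: `FC(F)(F)[C:7]#[N+:1][O-:9].C[C:2](F)=[CH2:4]>>C[C@@:2]1(F)[C:7](C(F)(F)F)=[N:1][O:9][CH2:4]1`. Three of them belong to the nitrile oxide `[O-:9][N+:1]#[C:7]C(F)(F)F`: the carbon C7, which carries the trifluoromethyl group, then the nitrogen N1 and the oxygen O9. As drawn, C7 is joined to N1 by a triple bond, N1 bears a formal positive charge, and O9, joined to N1 by a single bond, bears a formal negative charge. The other two belong to the alkene `[CH2:4]=[C:2](C)F`: C2, which carries a methyl group and a fluorine, and C4, the methylene end, joined to C2 by a double bond.

The chain of the nitrile oxide has C7 and O9 as its ends, and the double bond of the alkene has C2 and C4 as its ends. Closing a ring between these ends takes two new bonds, and the product `C[C@:2]1(F)[CH2:4][O:9][N:1]=[C:7]1C(F)(F)F` shows which pairing this step makes: C7-C2 forms, and O9-C4 forms, in the same step. C7-N1 drops to a double bond and C2-C4 drops to a single bond, and neither N1 nor O9 bears a formal charge in the product. O9-N1 is drawn as a single bond on both sides of the arrow. The product contains a five-membered ring of C2, C7, N1, O9 and C4, in which C2 is a quaternary carbon bearing the methyl group, the fluorine, C7 and C4, and C7 still carries the trifluoromethyl group. These three substituents stand outside the ring of reacting atoms at the transition state.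

How high is the barrier to this ring closure?

No structure was relaxed in a solvent: each number there rests on single points at the gas-phase geometries and is set against the gas phase; energies are electronic, at B3LYP-D3(BJ)/def2-SVP, the barrier counted from the complex of the two partners; 0.5 kcal/mol or less counts as about the same. For the closure of this ring the calculation gives a barrier of 19.2 kcal/mol in the gas phase. For acetonitrile, the conductor-like model lowers the barrier by 0.4 kcal/mol; SMD lowers it by 0.5 kcal/mol: both count as about the same as in the gas phase. For toluene, the conductor-like model lowers the barrier by 0.2 kcal/mol; SMD raises it by 0.1 kcal/mol: both count as about the same as in the gas phase. In the conductor-like model the barrier comes out about the same in acetonitrile and in toluene: 0.2 kcal/mol apart. Charges are IAO charges. As drawn, the labelled atoms are C7, N1 and O9 of the nitrile oxide and C2 and C4 of the alkene, and at them C7-C2 and O9-C4 form, C7-N1 drops to a double bond and C2-C4 drops to a single bond. The labelled atoms bear 0.26 e less charge, whatever its sign, at the transition state than at the reactant end of the path. Of every 100 steps computed alike whose labelled atoms bear over 0.10 e less charge, signs aside, at the transition state, acetonitrile in the conductor-like model lowers the barrier in 31, leaves it about the same in 37 and raises it in 32: this step is one of the 37 with about the same barrier; in SMD acetonitrile leaves this step's barrier about the same.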